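Each reactant brings one group to the reacting atoms, and both can be read from the structures as drawn. The reaction as drawn is `c1ccc([C:5]([CH:10]=[C:1]=[O:6])=[O:3])cc1.C1CC1[CH:7]=[O:2]>>c1ccc([C:5]2=[CH:10][C:1](=[O:6])[O:2][C@H:7](C3CC3)[O:3]2)cc1`. In one reactant, `[O:6]=[C:1]=[CH:10][C:5](=[O:3])c1ccccc1`, a phenyl ring stands on the carbonyl carbon C5, whose oxygen is O3. The neighbouring atom C10 carries one hydrogen and is doubly bonded to C1, and C1 is doubly bonded to O6, so this molecule is a ketene with a benzoyl group on its carbon end. The other reactant, `[O:2]=[CH:7]C1CC1`, is an aldehyde: C7 bears one hydrogen, a cyclopropyl group and the doubly bonded oxygen O2.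

The atoms O3, C5, C10 and C1 form a chain with O3 and C1 at its ends, and the aldehyde offers C7 and O2 as a link between those ends. In the product, `[O:6]=[C:1]1[CH:10]=[C:5](c2ccccc2)[O:3][C@@H:7](C2CC2)[O:2]1`, O3 is joined to C7 and O2 is joined to C1, so the atoms O3, C5, C10, C1, O2 and C7 make up a six-membered ring. Two bonds form, O3-C7 and C1-O2. C5-C10 rises to a double bond, and O3-C5, C10-C1 and C7-O2 each drops to a single bond. C1 has two neighbours in the ketene and three in the product, with O6 as a carbonyl oxygen outside the ring. C7 ends bound to both O2 and O3, with its hydrogen and its cyclopropyl group, and it is a stereocentre in the drawn product. C5 bears the phenyl ring, and C10 bears its hydrogen, on both sides of the reaction. No bond of the phenyl ring or of the cyclopropyl group changes as drawn, no hydrogen moves, and no atom leaves: the product holds every atom of both reactants.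

How high is the barrier to this ring closure?

Each number in a solvent rests on single points at the gas-phase geometries, in electronic energy at B3LYP-D3(BJ)/def2-SVP, and is set against the gas phase; the barrier is counted from the complex of the two partners; up to 0.5 kcal/mol counts as about the same. The calculation gives a barrier of 6.0 kcal/mol in the gas phase for this step. In acetonitrile the conductor-like model raises the barrier by 0.8 kcal/mol and SMD leaves it unchanged to the tenth of a kcal/mol: the second counts as about the same as in the gas phase. In toluene the conductor-like model raises the barrier by 0.4 kcal/mol and SMD lowers it by 0.2 kcal/mol: both count as about the same as in the gas phase. Acetonitrile and toluene leave the barrier about where the other does, 0.4 kcal/mol apart, both in the conductor-like model. Charges are IAO charges. The labelled atoms are, as drawn, the carbons C1, C5, C7 and C10 and the oxygens O2, O3 and O6; at them O3-C7 and C1-O2 form, C5-C10 rises to a double bond, and O3-C5, C10-C1 and C7-O2 each drops to a single bond. At the transition state the labelled atoms bear about as much charge, signs aside, as at the reactant end of the path. Of every 100 steps computed alike whose labelled atoms bear about as much charge, signs aside, at the transition state, acetonitrile in the conductor-like model lowers the barrier in 46, leaves it about the same in 36 and raises it in 18: this step is one of the 18 with the higher barrier; in SMD acetonitrile leaves this step's barrier about the same.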